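Begin at the reactant end of the path, where no bond has started to change, and trust only what the drawing shows: `C[Si:2]Sc1ccccc1.C1CC1[SiH3:3]>>C[Si@H:2](Sc1ccccc1)[SiH2:3]C1CC1`. As drawn, from left to right, this step is an insertion of a silylene into the Si-H bond of a hydrosilane. The silylene in this step bears a group bonded through sulfur on its silicon.

Check that by counting neighbours. Si2 holds a methyl carbon and a sulfur atom, and the sulfur carries a benzene ring. Those two neighbours are all that Si2 has as drawn. Si3 belongs to the other partner and holds a carbon of a three-membered ring, two hydrogens that stay on it, and the hydrogen that moves, here called H3. The labels say which atoms are at stake. Two bonds must form, Si2-Si3 and Si2-H3, and one must break, Si3-H3. Si3 gives up H3, Si2 receives it, and Si3 itself ends up bonded to Si2. On the product side Si2 has four neighbours: the methyl carbon, the sulfur, Si3 and the former H3. Si3 keeps its ring carbon and its two unnamed hydrogens there. The methyl group, the sulfur and the three-membered ring stand on no list of changing bonds.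

That much can be read from the drawing, and it carries no energy and no distance. Anything beyond it has to come from the calculation, and the terms of that calculation come now. For all that comes, unless the sentence names something else, read every energy as electronic energy at B3LYP-D3(BJ)/def2-SVP in the gas phase and every barrier as measured from the complex of the two partners. Throughout, by bond order is meant the Wiberg bond order in the IAO basis.

The three labelled bonds are the ones to watch along the path. Where on that path does the transition state lie? 60% of the stretch of the path in which the bonds change lies before the transition state. And what do Si2, Si3 and H3 look like at that spot, in lengths and in bond orders? 60% of the way along the stretch of the path in which the bonds change, the electronic energy at B3LYP-D3(BJ)/def2-SVP in the gas phase lies 13.0 kcal/mol above the complex of the two partners; Si2-Si3 measures 2.47 Å (bond order 0.59), Si2-H3 measures 1.77 Å (0.51), Si3-H3 measures 1.68 Å (0.43).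

How high is that barrier, stated on its own? The calculation gives a barrier of 13.0 kcal/mol in electronic energy above the complex of the two partners at B3LYP-D3(BJ)/def2-SVP in the gas phase. Beside it stands a barrier of 10.3 kcal/mol in electronic energy above the complex of the two partners at ωB97M-V/def2-TZVP//B3LYP-D3(BJ)/def2-SVP in the gas phase.

Taken over all three bonds, is this transition state early, central or late? Early or late is judged here by the bond orders: on average the three forming and breaking bonds have come 52% of their way at the transition state (early under 40%, late over 60%), which makes it central; the place on the way, in per cent of the stretch, is a second measure. The path has a single stage.

Si3-H3 is the one bond on the list that must break. What remains of it towards the end of that stretch, and what of Si2-Si3 and Si2-H3 there? 98% of the way along the stretch of the path in which the bonds change, the electronic energy at B3LYP-D3(BJ)/def2-SVP in the gas phase lies 2.1 kcal/mol below the complex of the two partners; Si2-Si3 measures 2.33 Å (bond order 0.92), Si2-H3 measures 1.55 Å (0.84), Si3-H3 measures 2.28 Å (0.05).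

From the point at 98% of that stretch the energy has 30.3 kcal/mol yet to fall to the minimum at the product end of the path. The step as drawn carries a -32.4 kcal/mol reaction energy in electronic energy between the minima at the two ends of the path at B3LYP-D3(BJ)/def2-SVP in the gas phase.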